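`C[CH:3]=[N+:9]=[N-:7].C[C:8]#[C:2]C>>C[C@@H:3]1[N:9]=[N:7][C:2](C)=[C:8]1C`

`COC(=O)[CH:3]=[N+:9]=[N-:7].C[C:8]#[C:2]C>>COC(=O)[C@@H:3]1[N:9]=[N:7][C:2](C)=[C:8]1C`

Each of the two reactions drawn here, read from left to right, is a 1,3-dipolar cycloaddition of a diazo compound to an alkyne.

In both the methyl member and the methoxycarbonyl member the alkyne is the same molecule, `C[C:8]#[C:2]C`: a chain of four carbons whose triple bond joins C8 and C2, each of these two atoms carrying a methyl group. The other partner in both is a diazo compound with the atom chain C3, N9, N7, in which C3 is a carbon bearing one hydrogen, N9 the formally positive central nitrogen and N7 the formally negative terminal nitrogen. The bond changes are common to both members. C3-C8 forms and N7-C2 forms, and these two new bonds close a ring of five atoms. C3-N9 drops to a single bond. C8-C2, triple in the alkyne, is drawn as a double bond in the product. The one group that differs stands on C3, an atom that gains a bond: a methyl group in the methyl member, whose diazo compound is diazoethane, and an ester group attached through its carbonyl carbon in the methoxycarbonyl member, whose diazo compound is methyl diazoacetate. Each product has a double bond between N9 and N7, another between C2 and C8, methyl groups on C2 and C8, and on C3 one hydrogen and the varied group: `CC1=C(C)[C@H](C)N=N1` for the methyl member, `COC(=O)[C@@H]1N=NC(C)=C1C` for the methoxycarbonyl member.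

No lower barrier is named where the two lie within 1.0 kcal/mol; the zero of both barriers is the separated molecules; the kind of energy and the medium stay the same throughout: electronic energy, in the gas phase; the energies at both levels rest on the geometries optimised at B3LYP-D3(BJ)/def2-SVP.

The methyl member comes to a barrier of 19.8 kcal/mol at M06-2X/def2-TZVP, the methoxycarbonyl member to one of 24.3 kcal/mol; the methyl member's is the lower by 4.5 kcal/mol.

The methyl member's barrier stands at 18.1 kcal/mol and the methoxycarbonyl member's at 22.0 kcal/mol at ωB97M-V/def2-TZVP; the gap is 3.9 kcal/mol, and the lower barrier is the methyl member's.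

Going from M06-2X/def2-TZVP to ωB97M-V/def2-TZVP, the barrier of the methyl member moves by -1.7 kcal/mol, that of the methoxycarbonyl member by -2.3 kcal/mol; taken as the methoxycarbonyl member's barrier less the methyl member's, the gap is +4.5 kcal/mol at M06-2X/def2-TZVP and +3.9 kcal/mol at ωB97M-V/def2-TZVP, a move of 0.6 kcal/mol.

For the 329 pairs counted in this class, which 315 reactions make up, the sizes of the moves have these medians: 1.7 kcal/mol for a barrier, 0.2 kcal/mol for a gap; for eight of ten gaps the move is 0.5 kcal/mol or less; where the gap is called at M06-2X/def2-TZVP, in 252 pairs, the order holds at ωB97M-V/def2-TZVP in 239, turns in none and is too close to call in 13; this pair is among those counted.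

Should a further pair of this class come up, the gap at M06-2X/def2-TZVP stands for the gap at ωB97M-V/def2-TZVP, give or take 0.5 kcal/mol in eight cases of ten; against a gap's 0.2 kcal/mol, a barrier's own median move is 1.7 kcal/mol: twice as much or more; these numbers are on the change of level alone, not on how true either level is.

With 0.6 kcal/mol, the move of this pair's gap lies beyond the allowance of 0.5 kcal/mol; and the order stands: the lower barrier is the methyl member's at M06-2X/def2-TZVP and at ωB97M-V/def2-TZVP.

How often such an estimate holds was counted on some computed cases of the class; for further cases it may hold less often.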